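Start with what sits where in `O=c1o[cH:1][cH:4][c:7](-c2ccccc2)[cH:5]1.CS[C:2]#[CH:3]>>CS[C:2]1=[CH:3][C@H:1]2OC(=O)[C@@H:5]1[C:7](c1ccccc1)=[CH:4]2`. The phenyl group sits on C7, and the methylthio group sits on C2. C3 carries a hydrogen. In the ring, C5 stands next to the carbonyl carbon and C1 is bonded to the ring oxygen. Which bonds must change? Two bonds form, C5-C2 and C1-C3. C7-C4 rises to a double bond, C5-C7 and C1-C4 drop to single bonds, and C2-C3 drops from a triple to a double bond.

As drawn, from left to right, this step is a Diels-Alder reaction of a 2-pyrone with an alkyne.

What should you expect from the structures alone? The forecaster reasoned that the ring would be the electron-poor partner and the methylthio group the donor. It reasoned that this pairing should ease the barrier. The forecaster argued that an alkyne without withdrawing groups and a ring giving up its delocalization should keep the barrier up. The forecaster expected the change of pi bonds into sigma bonds to release much energy. It reasoned that the bicyclic product and the lost diene stabilization would temper that release.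

So how high is the climb? The level is ωB97M-V/def2-TZVP//B3LYP-D3(BJ)/def2-SVP in the gas phase and the energies are given in electronic energy, unless something else is named; a barrier is counted from the separated molecules. The saddle point stands at a barrier of 21.3 kcal/mol in electronic energy above the separated molecules at ωB97M-V/def2-TZVP//B3LYP-D3(BJ)/def2-SVP in the gas phase. The blind forecast of 27.0 kcal/mol for the barrier in electronic energy above the separated molecules at ωB97M-V/def2-TZVP//B3LYP-D3(BJ)/def2-SVP in the gas phase lies 5.7 kcal/mol over the calculated value.

Now change the kind of energy, one step at a time. Add zero-point energy and you reach a barrier of 21.7 kcal/mol in electronic energy with zero-point energy above the separated molecules at ωB97M-V/def2-TZVP//B3LYP-D3(BJ)/def2-SVP in the gas phase. The enthalpy of activation is the heat content of the saddle point minus that of the separated molecules, with vibrations and thermal motion included. For this step you find a barrier of 21.4 kcal/mol in enthalpy above the separated molecules at ωB97M-V/def2-TZVP//B3LYP-D3(BJ)/def2-SVP in the gas phase. Free energy then gives you a barrier of 34.2 kcal/mol in free energy (harmonic, 1 atm) above the separated molecules at ωB97M-V/def2-TZVP//B3LYP-D3(BJ)/def2-SVP in the gas phase. What about the low modes? Their treatment here yields a barrier of 35.3 kcal/mol in free energy (low modes after Grimme, 1 atm) above the separated molecules at ωB97M-V/def2-TZVP//B3LYP-D3(BJ)/def2-SVP in the gas phase. And the standard state? The harmonic route now stands at a barrier of 32.3 kcal/mol in free energy (harmonic, 1 M) above the separated molecules at ωB97M-V/def2-TZVP//B3LYP-D3(BJ)/def2-SVP in the gas phase. The route with treated low modes stands at a barrier of 33.4 kcal/mol in free energy (low modes after Grimme, 1 M) above the separated molecules at ωB97M-V/def2-TZVP//B3LYP-D3(BJ)/def2-SVP in the gas phase.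

What about the method? Keeping the structures of the saddle point and of the minima on both sides as B3LYP-D3(BJ)/def2-SVP gave them, the barrier in electronic energy above the separated molecules in the gas phase is 16.5 kcal/mol at B3LYP-D3(BJ)/def2-SVP, 25.1 kcal/mol at B3LYP/6-31G(d), 20.3 kcal/mol at M06-2X/6-311+G(d,p), 22.9 kcal/mol at ωB97X-D/6-311+G(d,p) and 21.3 kcal/mol at ωB97M-V/def2-TZVP. Now set each one against the level of the geometries. In electronic energy in the gas phase, the change from B3LYP-D3(BJ)/def2-SVP to B3LYP/6-31G(d)//B3LYP-D3(BJ)/def2-SVP raises the barrier, counted from the separated molecules, by 8.6 kcal/mol. In electronic energy in the gas phase, the change from B3LYP-D3(BJ)/def2-SVP to M06-2X/6-311+G(d,p)//B3LYP-D3(BJ)/def2-SVP raises the barrier, counted from the separated molecules, by 3.8 kcal/mol. In electronic energy in the gas phase, the change from B3LYP-D3(BJ)/def2-SVP to ωB97X-D/6-311+G(d,p)//B3LYP-D3(BJ)/def2-SVP raises the barrier, counted from the separated molecules, by 6.4 kcal/mol.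

Where does the step lead? The step has a reaction energy of -36.1 kcal/mol in electronic energy between the minima at the two ends of the path at ωB97M-V/def2-TZVP//B3LYP-D3(BJ)/def2-SVP in the gas phase. It also has a reaction energy of -33.2 kcal/mol in electronic energy between the minima at the two ends of the path at B3LYP-D3(BJ)/def2-SVP in the gas phase. The calculation shows a reaction energy of -42.3 kcal/mol in electronic energy between the separate, relaxed molecules of the two sides at ωB97M-V/def2-TZVP//B3LYP-D3(BJ)/def2-SVP in the gas phase. The blind forecast of -28.0 kcal/mol for the reaction energy in electronic energy between the separate, relaxed molecules of the two sides at ωB97M-V/def2-TZVP//B3LYP-D3(BJ)/def2-SVP in the gas phase lies 14.3 kcal/mol over the calculated value.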